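Notes to self on a cycloaddition fork. Start with what is drawn. The azide `C[N:3]=[N+:4]=[N-:2]` is a chain of three nitrogens: N3 carries a methyl group, N4 sits in the middle, and N2 is the bare terminus. The alkene `C/[CH:7]=[CH:1]\C1OCCO1` has two carbons with one hydrogen each. C7 carries a methyl group. C1 carries a dioxolane ring, bonded through the ring carbon that stands between the two oxygens. That ring has five atoms. The double bond is drawn cis.

Each end of the azide has a choice of two alkene carbons, and that choice is the fork. Path 2 is drawn as `C[N:3]=[N+:4]=[N-:2].C/[CH:7]=[CH:1]\C1OCCO1>>C[N:3]1[N:4]=[N:2][C@H:7](C)[C@@H:1]1C1OCCO1`. Here N3-C1 forms and N2-C7 forms. In the product `C[C@H:7]1[N:2]=[N:4][N:3](C)[C@H:1]1C1OCCO1` the methyl-bearing N3 stands next to C1 with its dioxolane ring, and N2 stands next to C7 with its methyl group. Path 1 is drawn as `C[N:3]=[N+:4]=[N-:2].C/[CH:7]=[CH:1]\C1OCCO1>>C[N:3]1[N:4]=[N:2][C@@H:1](C2OCCO2)[C@H:7]1C`. Here N3-C7 forms and N2-C1 forms. In the product `C[C@@H:7]1[C@H:1](C2OCCO2)[N:2]=[N:4][N:3]1C` the methyl-bearing N3 stands next to C7, and N2 stands next to C1 with its dioxolane ring. Each product has a new ring built from N3, N4, N2, C1 and C7, and the two products are regioisomers. On both paths C1-C7 drops to a single bond and N3-N4 drops to a single bond.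

What could tell the two apart, going by the structures alone? The forecaster reasoned, probably mistakenly, that the two oxygens on the acetal carbon would make C1 the more electrophilic alkene carbon; that role more likely falls to the far carbon, C7. It thought that C7, with its donor methyl, would be the more nucleophilic one, which is probably also mistaken, as that methyl pushes π density toward C1. The forecaster mistakenly argued that N2 would be the nucleophilic end of the azide and that N3 would accept electron density; in fact the substituted N3 is the nucleophilic end and N2 the electrophilic one. On the forecaster's premises, pairing N2 with C1 and N3 with C7 should then suit both partners, and that pairing is path 1. The forecaster reasoned that the methyl on N3 would meet the large dioxolane ring on path 2 and only a small methyl on path 1. The forecaster expected that path 1 would have the lower barrier.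

Unless something else is named, an energy here is an electronic energy at ωB97M-V/def2-TZVP on geometries from B3LYP-D3(BJ)/def2-SVP in the gas phase and a barrier is counted from the separated molecules. On the barrier question, the blind forecast that path 1 would have the lower barrier does not hold: the barrier in electronic energy above the separated molecules at ωB97M-V/def2-TZVP//B3LYP-D3(BJ)/def2-SVP in the gas phase on path 2, 18.5 kcal/mol, and that on path 1, 19.0 kcal/mol, are about the same.

Now to the saddle points. On each path the reacting atoms form a ring of five atoms at the transition state. By bond order is meant the Wiberg bond order in the IAO basis, at B3LYP-D3(BJ)/def2-SVP. How far have the two new bonds come on each path? For the pair on the first path in these notes, N3-C1 has covered 32% of the way to its product bond order at the transition state of path 2, and N2-C7 has covered 37% of the way to its product bond order. Over on the other path, N3-C7 has covered 32% of the way to its product bond order at the transition state of path 1, while N2-C1 has covered 35% of the way to its product bond order. Where do these saddle points sit along their paths? The transition state is early in both paths. Setting the two saddle points next to each other, the two paths are about the same in the mean share of their change in bond order that the two forming bonds have made and the synchronicity, all at the transition state.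

Back to the energies, with the two paths placed side by side: the barrier in electronic energy above the separated molecules at ωB97M-V/def2-TZVP//B3LYP-D3(BJ)/def2-SVP in the gas phase of path 1 and that of path 2 lie 0.5 kcal/mol apart, which counts as about the same. Path 2 and path 1 lie too close to name a winner. For the level used for the geometries, the barrier in electronic energy above the separated molecules at B3LYP-D3(BJ)/def2-SVP in the gas phase on path 2, 11.4 kcal/mol, and that on path 1, 11.8 kcal/mol, are about the same. At the product end of each path, the reaction energy in electronic energy between the separate, relaxed molecules of the two sides at ωB97M-V/def2-TZVP//B3LYP-D3(BJ)/def2-SVP in the gas phase on path 2, -35.5 kcal/mol, is lower than that on path 1, -34.1 kcal/mol.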